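To see which bonds have to be made and which have to change, start from the labelled drawing: `C/[CH:5]=[CH:3]/[C:9](N)=[O:4]>>C[C@H:5]1[O:4][C:9](N)=[CH:3]1`. The class of this step gathers steps that start from one molecule, drawn from a public data set and recomputed at one level, in each of which, as here, a carbon-oxygen bond forms, a carbon-carbon single bond becomes a double bond, a carbon-carbon double bond becomes a single bond and a carbon-oxygen double bond becomes a single bond. In the steps of one class the same bonds change and the same ones share an atom; the members have at most 8 non-hydrogen atoms. The one bond to make is C5-O4, between the alkene carbon that carries the methyl group and the carbonyl oxygen. Nothing is cut outright, and the other three changes are changes of order. C3-C5 drops to a single bond, C9-C3 rises to a double bond, and C9-O4 drops to a single bond. The starting molecule is crotonamide, an open chain of four carbons. In it C5 carries a methyl group and one hydrogen, and C3 carries one hydrogen and links the alkene to the carbonyl carbon C9. C9 also bears an amino group, and O4 is bonded to C9 alone. The reacting atoms run O4, C9, C3, C5 along the chain, and C5-O4 joins the two ends of that stretch. The product is a four-membered ring holding one oxygen and one carbon-carbon double bond: C5 now bears O4 and is a stereocentre, O4 is a ring ether oxygen, C3 keeps its hydrogen on the ring double bond, and C9 carries the amino group on that double bond. One level throughout, B3LYP-D3(BJ)/def2-SVP, gas phase, geometries and harmonic frequencies included; in this class one molecule passes through the saddle point; each barrier is taken from the minimum at the reactant end of the path. The zero-point energy is the vibrational energy left at absolute zero; the saddle point's share less the starting point's is added to the electronic barrier. With zero-point energy the barrier of this step reads 56.3 kcal/mol, in electronic energy 57.7 kcal/mol: they differ by the correction, -1.4 kcal/mol. 108 of this class's steps give a median correction of -0.9 kcal/mol; their middle four fifths span -1.6 kcal/mol to -0.3 kcal/mol; the step told here lies inside that range. For a further step of the class: its electronic barrier less 0.9 kcal/mol, margin 0.7 kcal/mol: enough in at least four of five counted steps. 57.7 kcal/mol less 0.9 kcal/mol leaves 56.8 kcal/mol; computed: 56.3 kcal/mol; the gap, 0.5 kcal/mol, lies inside the margin.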